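The bonds to be made and broken are named by the atom labels in the reaction as drawn: `CO[C:3](=[CH2:6])[N-:4][N+:1]#[C:8]C>>CO[C:3]1=[N:4][N:1]=[C:8](C)[CH2:6]1`. The step drawn here, read from left to right, is a 1,5-electrocyclisation of an N-vinyl nitrile imine. C8-C6 is the one bond to make, and it joins the two ends of an open chain. Nothing breaks outright here; every other change is a change of bond order between atoms that stay bonded. The reactant is that open chain, five atoms long: C6, C3, N4, N1 and C8, in that sequence. C6 is a methylene end, carrying two hydrogens and double-bonded to C3. C3 carries a methoxy group and is joined to N4 by a single bond. N4 and N1 are neighbours and bear the two formal charges, negative on N4 and positive on N1, so the reactant is neutral overall. N4-N1 is drawn as a single bond on both sides of the arrow. N1 is triple-bonded to C8, and C8 carries a methyl group, so C8 has two neighbours in the reactant, N1 and the methyl carbon. Reading the drawing from left to right, C3-C6 drops to a single bond, N4-C3 rises to a double bond, and C8-N1 drops to a double bond. No hydrogen moves, the methoxy group stays on C3, and the methyl group stays on C8. Reactant and product have the same atoms, so one molecule is rearranging here. The product is a five-membered ring with no formal charges, and C6 is now a ring methylene between C3 and C8. Counted from the reactant at its lowest located minimum: electronic energies, gas phase, geometries from B3LYP-D3(BJ)/def2-SVP throughout. This step's barrier is 16.7 kcal/mol at M06-2X/def2-TZVP and 13.0 kcal/mol at ωB97M-V/def2-TZVP: it moves by -3.7 kcal/mol. The class's own record, 100 steps computed alike: a median move of -4.1 kcal/mol, eight of ten from -5.1 kcal/mol to -3.7 kcal/mol: this step lies at the upper edge of that span. The barrier at M06-2X/def2-TZVP with the class's median added came within 1.0 kcal/mol of the barrier at ωB97M-V/def2-TZVP in eight of ten or more of these steps: allow for as much on a next step of the class. For this step too the sum came within the allowance: 12.6 kcal/mol, 0.4 kcal/mol from its barrier at ωB97M-V/def2-TZVP; without the median added the miss is 3.7 kcal/mol; this step is one of the 100 steps counted.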